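Bonds to make and bonds to give up, for `[CH:6]#[N+:2][O-:9].CC(=O)O[C:7]1=[CH:5]CCC1>>CC(=O)O[C@:7]12CCC[C@H:5]1[O:9][N:2]=[CH:6]2`: C6-C7 and O9-C5 are the new bonds. C6-N2, drawn as a triple bond, drops to a double bond. C7-C5, drawn as a double bond, drops to a single bond. N2-O9 is drawn single on both sides of the arrow. Nothing leaves: every atom of both reactants ends up in `CC(=O)O[C@@]12C=NO[C@@H]1CCC2`.

Now the reactants, one at a time. The nitrile oxide `[CH:6]#[N+:2][O-:9]` is a three-atom chain: C6 with its hydrogen, then N2 with a formal plus charge, then O9 with a formal minus charge. Its two ends, C6 and O9, are the atoms that gain new bonds, and N2 in the middle gains none. The enol acetate `CC(=O)O[C:7]1=[CH:5]CCC1` is a cyclopentene with C7 and C5 as the alkene pair. C7 carries the acetoxy group through the ester oxygen and has no hydrogen; C5 carries one hydrogen. Three methylene groups complete the ring between C5 and C7.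

Which end goes to which alkene carbon? As drawn, C6 bonds to C7, the carbon with the acetoxy group, and O9 bonds to C5, the carbon with the hydrogen. The swapped pairing gives a different product, and that one is not this step.

Walk the new ring in the product: C7, C6, N2, O9, C5, and round to C7 again. That makes five atoms, and the ring shares C7-C5 with the carbocycle. C7 ends up with the acetoxy oxygen, C6, C5 and a ring methylene as neighbours. C5 ends up with O9, C7, a ring methylene and its hydrogen. Both are drawn as stereocentres. The acetoxy group comes through the step untouched.

At the saddle point the reacting atoms form a ring of five atoms. Next question: how high is that point?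

Each number in a solvent rests on single points at the gas-phase geometries, in electronic energy at B3LYP-D3(BJ)/def2-SVP, and is set against the gas phase; the barrier is counted from the complex of the two partners; up to 0.5 kcal/mol counts as about the same. For this step the calculation gives a barrier of 20.1 kcal/mol in the gas phase. The conductor-like model raises the barrier by 0.1 kcal/mol in acetonitrile and raises it by 0.1 kcal/mol in toluene: both count as about the same as in the gas phase. SMD lowers the barrier by 0.3 kcal/mol in acetonitrile and raises it by 0.1 kcal/mol in toluene: both count as about the same as in the gas phase. For each solvent the two continuum models, the conductor-like one and SMD, give barriers within 0.5 kcal/mol of each other. By charge is meant the IAO charge. The labelled atoms are C6, N2 and O9 of the nitrile oxide and C7 and C5 of the cyclopentene ring; at them C6-C7 and O9-C5 form, C6-N2 drops to a double bond and C7-C5 drops to a single bond. Signs aside, the labelled atoms bear 0.28 e less charge at the transition state than at the reactant end of the path. In every 100 steps computed alike whose labelled atoms bear over 0.10 e less charge, signs aside, at the transition state, acetonitrile in the conductor-like model lowers the barrier in 31, raises it in 33 and leaves it about the same in 36: this step belongs to the 36 with about the same barrier; in SMD acetonitrile leaves this step's barrier about the same.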